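The moving part in both molecules is a bond between two aromatic rings, and the drawing directs attention to the four ring positions that flank it. Case A, `c1([cH:9][c:7]([c:1]([O:10]C)cc1)-[c:5]1[cH:2]c(OC)cc[c:6]1[O:3]C)C1CNC(=O)c2n(CCCO)nc(c2N=1)C(C)(C)C`, turns about C5-C7, which joins two benzene rings. Case B, `[c:11]1(OC)cc(COC)c[c:15]([c:17]1-[c:12]1[n:14]c2c(C)ccc(N(CC)CC)c2c[c:13]1F)[O:16]C`, turns about C17-C12, which joins a benzene ring to the nitrogen-containing ring of a quinoline, at the carbon bonded to N14. Each shows a biaryl-type turn through the plane. Methoxy groups stand beside both axes, but their placement differs: in case A they sit one to a ring, whereas in case B both sit on the benzene ring that holds C17. The origin of both energies and geometries is OrbMol v2, a neural network potential. Every passage through the plane pairs the flanking atoms across the axis, and each drawing allows two such pairings. Around C5-C7 of case A, C2 bears a hydrogen, C6 bears a methoxy group, C9 bears a hydrogen and C1 bears a methoxy group. At the transition state C6 of case A faces C9 and C2 faces C1. This pairing sets each methoxy oxygen against a hydrogen on the other ring. The twist about C5-C7 of case A goes from about 55° in the form it leaves to 1° at the transition state and to about 55° in the form it reaches. At the transition state the dihedral angle C6-C5-C7-C1 of case A comes to -179°. Where C6 of case A passes C9, O3···H9 closes to 1.90 Å at the transition state. Where C2 of case A passes C1, the nearest approach is H2···O10 at 1.91 Å. In the form it leaves C5-C7 of case A is 1.49 Å, at the transition state 1.51 Å, in the form it reaches 1.49 Å. In the form it leaves the angle C6-C5-C7 of case A is 121°, at the saddle point 125°, in the form it reaches 121°. The measure is gas-phase electronic energy, from the starting minimum. The turn costs a climb of 9.3 kcal/mol to the saddle point for case A. A single starting conformer stands behind each barrier. The end minus the start of case A comes to 0.2 kcal/mol, and the two count as level. The potential aims to copy ωB97M-V with def2-TZVPD. The same motion now comes with a different set of neighbours at the axis. Next to the axis of case B, C13 bears a fluorine, N14 is bare, C15 bears a methoxy group and C11 bears a methoxy group. Going through the plane brings C15 of case B past N14 and C11 past C13. In this pairing each flanking atom on the quinoline side meets a methoxy-bearing carbon. At the transition state the twist of one ring against the other of case B comes to 4°; it is about 65° in the form it leaves and about 70° in the form it reaches. Where C15 of case B passes N14, O16···N14 closes to 2.48 Å at the saddle. The passage here demands a climb of 20.9 kcal/mol to the saddle point for case B. The end minus the start of case B comes to 0.1 kcal/mol, and the two count as level. Each molecule has a single located saddle point here, and others may exist. At the tightest contacts listed, the two passages set different atoms face to face: oxygen against hydrogen in case A, and oxygen against nitrogen in case B. From case A to case B the barrier goes up by 11.6 kcal/mol. Away from the axis, case A carries a pyrazole fused into a further ring, with a tertiary butyl group and a hydroxypropyl chain on that pyrazole, while case B carries a diethylamino group and a methyl group on the quinoline and a methoxymethyl group opposite C17. The molecules differ in more than the groups beside the axis.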